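The ring of atoms in which the bonds change belongs to the saddle point of this reaction: `C[CH3:1].C[N:8](C)[C:7](=O)O>>C[NH:8]C.C[CH2:1][C:7](=O)O`. The steps of one class all share one pattern of changing bonds between the same elements; in this step a carbon-carbon bond forms, a hydrogen-nitrogen bond forms, a carbon-hydrogen bond breaks and a carbon-nitrogen bond breaks; the members are steps that start from two molecules, taken from a public data set and computed anew. The sorting looks at the changing bonds and at which of them share an atom, at nothing beyond in the molecules; the members hold up to 10 non-hydrogen atoms. The left side holds two molecules. One is ethane, `C[CH3:1]`, and its reacting carbon C1 carries a methyl group, two further hydrogens and the hydrogen H1. The other is dimethylcarbamic acid, `C[N:8](C)[C:7](=O)O`. Its carbon C7 carries a doubly bonded oxygen, a hydroxyl group and the nitrogen N8, and N8 carries two methyl groups. At the saddle point the reacting atoms form a ring of four atoms: C1, H1, N8 and C7. The methyl group on C1 stands outside that ring, as do the two methyl groups on N8 and both oxygens on C7. In ethane C1-H1 breaks, and in the acid N8-C7 breaks. N8-H1 forms, and C7-C1 forms as the new carbon-carbon bond. Of the products, dimethylamine, `C[NH:8]C`, has N8 bearing the former H1 beside its two methyl groups, and propanoic acid, `C[CH2:1][C:7](=O)O`, has C7 bonded to C1 in place of N8. B3LYP-D3(BJ)/def2-SVP, gas phase, for energies, geometries and harmonic frequencies alike; in this class two molecules meet at the saddle point, and both barriers count from the separated molecules. The energy that vibrations keep at absolute zero, the zero-point energy, differs between starting point and saddle point: that difference is added to the electronic barrier. This step's barrier: 79.2 kcal/mol in electronic energy, 77.1 kcal/mol with zero-point energy; the correction is -2.1 kcal/mol. Counted over 130 of the class's steps, the correction has a median of -1.6 kcal/mol; the middle four fifths reach from -2.6 kcal/mol to -0.4 kcal/mol; the step told here lies inside that range. With 1.6 kcal/mol taken off, the electronic barrier met the barrier with zero-point energy within 1.2 kcal/mol in at least four of five counted steps; the same serves for a further step of the class. On this step the rule predicts 77.6 kcal/mol, the calculation finds 77.1 kcal/mol, 0.5 kcal/mol away, inside the margin.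

How often such an estimate holds was counted on some computed cases of the class; for further cases it may hold less often.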